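`CC[n:1]1[cH:9][n:4]c[cH:7]1`

Note to self on the bonds: C7-H7 breaks and N1-H7 forms. That is all the drawn structures demand, a hydrogen hopping from a ring carbon to the nitrogen next door.

The starting material is `CC[n:1]1[cH:7]c[n:4][cH:9]1`, a five-membered ring with an ethyl group on N1. With labels it reads `CC[n:1]1[cH:9][n:4]c[cH:7]1`. N1 is joined to both C7 and C9, and C9 is joined to N4. The product `CC[NH+:1]1[CH:9]=[N:4]C=[C-:7]1` carries a formal positive charge on N1, which now holds four substituents, and a formal negative charge on C7, which has given up its hydrogen. No atom leaves the molecule; the whole change is `CC[n:1]1[cH:9][n:4]c[cH:7]1>>CC[NH+:1]1[CH:9]=[N:4]C=[C-:7]1`.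

At the saddle point N1, C7 and H7 form a three-membered ring, with the hydrogen bridging the two atoms it travels between. C9 and N4 lie outside that ring.

The saddle point and the minima on both sides were optimised at B3LYP-D3(BJ)/def2-SVP in the gas phase. The other two levels are single points on those structures.

Questions to keep in view. How high is the barrier for this hydrogen shift? What does going to each of the other levels do to that number? Where does the charge-separated product lie relative to the reactant?

Convention before any energy: barriers are counted from the minimum at the reactant end of the path; unless something else is named they are given in electronic energy, in the gas phase, at B3LYP-D3(BJ)/def2-SVP.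

Shifts come ahead of the absolute values. For the first of the single-point levels, set against B3LYP-D3(BJ)/def2-SVP, M06-2X/def2-TZVP//B3LYP-D3(BJ)/def2-SVP lowers the barrier, counted from the minimum at the reactant end of the path, by 2.8 kcal/mol, both in electronic energy in the gas phase. For the second, set against B3LYP-D3(BJ)/def2-SVP, ωB97M-V/def2-TZVP//B3LYP-D3(BJ)/def2-SVP lowers the barrier, counted from the minimum at the reactant end of the path, by 3.6 kcal/mol, both in electronic energy in the gas phase.

Now the barriers themselves, same order of levels: keeping the structures of the saddle point and of the minima on both sides as B3LYP-D3(BJ)/def2-SVP gave them, the barrier in electronic energy above the minimum at the reactant end of the path in the gas phase is 94.0 kcal/mol at B3LYP-D3(BJ)/def2-SVP, 91.2 kcal/mol at M06-2X/def2-TZVP and 90.4 kcal/mol at ωB97M-V/def2-TZVP.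

The reaction energies get their own paragraph. At the geometry's own level the calculation finds a reaction energy of 84.2 kcal/mol in electronic energy between the minima at the two ends of the path at B3LYP-D3(BJ)/def2-SVP in the gas phase. The first single point yields a reaction energy of 80.5 kcal/mol in electronic energy between the minima at the two ends of the path at M06-2X/def2-TZVP//B3LYP-D3(BJ)/def2-SVP in the gas phase. The remaining single point comes out as a reaction energy of 79.3 kcal/mol in electronic energy between the minima at the two ends of the path at ωB97M-V/def2-TZVP//B3LYP-D3(BJ)/def2-SVP in the gas phase.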